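`CC(C)(C)[c:7]1[n:9][n:4](C2CC2)[c:3](=O)[o:5]1`

What exactly is "the barrier" of this step, when one saddle point can be quoted as several numbers?

Start with the drawing. The five-membered ring holds C7, N9, N4, C3 and O5. C7 carries a tert-butyl group, N4 carries a cyclopropyl group, and C3 carries a carbonyl oxygen. The step as drawn is `CC(C)(C)[c:7]1[n:9][n:4](C2CC2)[c:3](=O)[o:5]1>>CC(C)(C)[C:7]#[N+:9][N-:4]C1CC1.O=[C:3]=[O:5]`. The step drawn here, read from left to right, is a loss of carbon dioxide from a 1,3,4-oxadiazol-2(3H)-one to a nitrile imine. Two bonds break in the same step, C7-O5 and N4-C3. C3 leaves with its two oxygens, and C7, N9 and N4 stay joined as a chain.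

From these structures the forecaster reasoned that pulling apart a somewhat delocalized ring should cost real energy. The cyclopropyl group on N4 was thought to help bear the negative charge a little. The tert-butyl group on C7 was thought to stabilize the forming nitrile carbon only weakly. The forecaster expected neither group to make up for the lost ring bonding. For the overall energy, the forecaster reasoned that the two strong carbon-oxygen double bonds of carbon dioxide would not pay for opening the ring and making a charge-separated dipole. The forecaster concluded that the products should lie above the reactant in electronic energy.

Now to your question. The phrase "the barrier" names a saddle point only once you say which kind of energy you use and where the count starts. To fix the convention, here the level is ωB97M-V/def2-TZVP//B3LYP-D3(BJ)/def2-SVP in the gas phase, energies are told in electronic energy and a barrier is measured from the reactant at its lowest located minimum, save where something else is named. The calculation starts from a 59.6 kcal/mol barrier at ωB97M-V/def2-TZVP//B3LYP-D3(BJ)/def2-SVP in the gas phase, in electronic energy, above the reactant at its lowest located minimum. The blind forecast of 40.0 kcal/mol for the barrier in electronic energy above the reactant at its lowest located minimum at ωB97M-V/def2-TZVP//B3LYP-D3(BJ)/def2-SVP in the gas phase turned out 19.6 kcal/mol too low.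

Now walk through the kinds of energy. The first correction gives a 56.4 kcal/mol barrier at ωB97M-V/def2-TZVP//B3LYP-D3(BJ)/def2-SVP in the gas phase, in electronic energy with zero-point energy, above the reactant at its lowest located minimum. The enthalpy of activation is the enthalpy difference between the saddle point and the reactant: electronic energy plus zero-point and thermal terms plus the pressure-volume term. The saddle point then stands at a 57.2 kcal/mol barrier at ωB97M-V/def2-TZVP//B3LYP-D3(BJ)/def2-SVP in the gas phase, in enthalpy, above the reactant at its lowest located minimum. Next comes a 54.6 kcal/mol barrier at ωB97M-V/def2-TZVP//B3LYP-D3(BJ)/def2-SVP in the gas phase, in free energy (harmonic, 1 atm), above the reactant at its lowest located minimum. Treating the low modes differently gives a 55.4 kcal/mol barrier at ωB97M-V/def2-TZVP//B3LYP-D3(BJ)/def2-SVP in the gas phase, in free energy (low modes after Grimme, 1 atm), above the reactant at its lowest located minimum. Moving the standard state gives a 54.6 kcal/mol barrier at ωB97M-V/def2-TZVP//B3LYP-D3(BJ)/def2-SVP in the gas phase, in free energy (harmonic, 1 M), above the reactant at its lowest located minimum. The low-mode count under that state gives a 55.4 kcal/mol barrier at ωB97M-V/def2-TZVP//B3LYP-D3(BJ)/def2-SVP in the gas phase, in free energy (low modes after Grimme, 1 M), above the reactant at its lowest located minimum.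

The count has a second starting point, and it gives a 59.6 kcal/mol barrier at ωB97M-V/def2-TZVP//B3LYP-D3(BJ)/def2-SVP in the gas phase, in electronic energy, above the minimum at the reactant end of the path.

Last, look at where the step leads. The path ends at a 47.9 kcal/mol reaction energy at ωB97M-V/def2-TZVP//B3LYP-D3(BJ)/def2-SVP in the gas phase, in electronic energy, between the minima at the two ends of the path. The other level gives a 41.5 kcal/mol reaction energy at B3LYP-D3(BJ)/def2-SVP in the gas phase, in electronic energy, between the minima at the two ends of the path. Separation gives a 52.8 kcal/mol reaction energy at ωB97M-V/def2-TZVP//B3LYP-D3(BJ)/def2-SVP in the gas phase, in electronic energy, between the separate, relaxed molecules of the two sides. The blind forecast of 14.0 kcal/mol for the reaction energy in electronic energy between the separate, relaxed molecules of the two sides at ωB97M-V/def2-TZVP//B3LYP-D3(BJ)/def2-SVP in the gas phase turned out 38.8 kcal/mol too low.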